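How do I get from one reaction energy of this step to the other, and what margin do I keep on a further step?

Start with the left side and with what sits at the atoms that react. The alkyne `CC(C)(c1cccc(Cl)c1)[C:9]#[CH:5]` ends in a terminal carbon, C5, which carries one hydrogen. The inner alkyne carbon, C9, carries a quaternary carbon with two methyl groups and a phenyl ring, and that ring has a chlorine at its meta position. The partner is boron trichloride, `Cl[B:3](Cl)[Cl:4]`, in which B3 holds three chlorines, one of them labelled Cl4. The right side is a single molecule, `CC(C)(c1cccc(Cl)c1)/[C:9](=[CH:5]/[Cl:4])[B:3](Cl)Cl`, an alkene with a dichloroboryl group on C9 and a chlorine on C5.

As drawn, from left to right, this step is a haloboration of an alkyne, boron and the halogen adding to one side over four centres.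

The four atoms at the centre of the change are C9, C5, B3 and Cl4. Two bonds are new on the product side: C9-B3 and C5-Cl4. The bond B3-Cl4 is gone, so the chlorine on C5 is an atom that boron held on the left side. B3 has three bonds on both sides, with C9 in the place of Cl4. C9-C5 drops to a double bond, from the triple bond of the alkyne. Boron stands on the carbon next to the quaternary centre, and the new chlorine stands on the carbon that bears the hydrogen.

Throughout this class two molecules become one; each reaction energy is the difference between the separate, relaxed molecules of the two sides: what the product side has, less what the reactant side has; the geometries, the harmonic frequencies and the energies all come from one level, B3LYP-D3(BJ)/def2-SVP in the gas phase; 298.15 K, every species an ideal gas at 1 atm; the entropy term means minus the temperature times the entropy of the product side less that of the reactant side, so lost entropy shows as a plus. This step's reaction energy is -20.2 kcal/mol in electronic energy and -5.2 kcal/mol in free energy: a correction of +15.0 kcal/mol. The entropy term alone comes to +12.6 kcal/mol: the product is one molecule where two moved and turned freely, and that motion is now vibration; the rest of the correction, +2.4 kcal/mol, is zero-point energy and thermal enthalpy. Over all 30,148 computed steps in which two molecules become one, whatever their class, none larger than 28 non-hydrogen atoms, the corrections have their median at +18.1 kcal/mol; +16.0 kcal/mol to +19.8 kcal/mol holds four in five; without a class to go by, the rule by the count of molecules gives the estimate: the electronic reaction energy plus 18.1 kcal/mol, with a margin of 2.1 kcal/mol. The margin is too narrow for some kinds of joining, though, whose correction is only about 15 kcal/mol. Narrowed to this class (87 counted steps) the median correction is +13.9 kcal/mol and four in five fall between +12.8 kcal/mol and +15.1 kcal/mol; this step's own correction lies inside that range. With the class known, add 13.9 kcal/mol to a further step's electronic reaction energy to get the one in free energy, with a margin of 1.2 kcal/mol (how far that range reaches from its median: at least four in five of the counted steps stay within that margin); the margins told here describe the correction's spread, not the reaction energy's accuracy. On this step the rule by the count of molecules gives -2.1 kcal/mol against -5.2 kcal/mol computed: 3.1 kcal/mol apart, outside the count's margin of 2.1 kcal/mol. The class's rule yields -20.2 kcal/mol plus 13.9 kcal/mol, that is -6.3 kcal/mol, and leaves 1.1 kcal/mol to the computed -5.2 kcal/mol: inside the class's margin of 1.2 kcal/mol; here the class's rule comes nearer.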